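Begin with the two partners as drawn. In `Br/[CH:9]=[CH:7]/[CH:5]=[CH2:8]` the bromine sits on C9, one end of the diene, and the other end, C8, is a plain methylene. C9 is bonded to C7, C7 to C5 and C5 to C8, and the two middle carbons, C5 and C7, carry hydrogen alone. In `O=C1C[C:2](=[CH2:3])C(=O)O1` the reacting double bond runs from C2 to C3. C3 is again a plain methylene end. C2 has no hydrogen: it belongs to a five-membered ring, with a carbonyl carbon bonded to it on one side and a ring methylene on the other.

Each diene end has to find an alkene end, and two pairings are open. On the meta paths C8 bonds to C2 and C9 to C3, and C3 then stands between the bromine-bearing carbon and C2. The endo case is `Br/[CH:9]=[CH:7]/[CH:5]=[CH2:8].O=C1C[C:2](=[CH2:3])C(=O)O1>>O=C1C[C@:2]2(C(=O)O1)[CH2:8][CH:5]=[CH:7][C@@H:9](Br)[CH2:3]2`, and the exo meta path ends in `O=C1C[C@@:2]2([CH2:8][CH:5]=[CH:7][C@H:9](Br)[CH2:3]2)C(=O)O1`. On the ortho paths C8 bonds to C3 and C9 to C2, and the bromine-bearing carbon then sits directly on C2. The endo case is `Br/[CH:9]=[CH:7]/[CH:5]=[CH2:8].O=C1C[C:2](=[CH2:3])C(=O)O1>>O=C1C[C@@:2]2(C(=O)O1)[C@H:9](Br)[CH:7]=[CH:5][CH2:8][CH2:3]2`, and the exo ortho path ends in `O=C1C[C@@:2]2([CH2:3][CH2:8][CH:5]=[CH:7][C@@H:9]2Br)C(=O)O1`. The two products of a pairing differ in the configuration at C9.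

Whichever path is taken, two bonds form and the reacting atoms make a ring of six atoms. C5-C7 rises to a double bond. C8-C5 drops to a single bond, C7-C9 drops to a single bond, and C2-C3 drops to a single bond.

Bond orders are Wiberg bond orders in the IAO basis, at B3LYP-D3(BJ)/def2-SVP. Which new bond has come further at each transition state? How high is each barrier? Does the pairing make a difference, and does endo or exo make one inside a pairing?

Take the meta pairing. The forming bonds stand at 2.42 Å for C8-C2 and 2.12 Å for C9-C3 at the transition state of the endo meta path. The two forming bonds have made 35% of their change in bond order on average. Which of the two has come further? At the transition state of the endo meta path, C8-C2 is less advanced than C9-C3. Energies enter here, and the level is ωB97M-V/def2-TZVP//B3LYP-D3(BJ)/def2-SVP in the gas phase and the energies are given in electronic energy, unless something else is named; a barrier is counted from the separated molecules. This path has a barrier of 17.4 kcal/mol in electronic energy above the separated molecules at ωB97M-V/def2-TZVP//B3LYP-D3(BJ)/def2-SVP in the gas phase on the endo meta path.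

Now the exo case, with C8-C2 and C9-C3 forming again: C9-C3 at the transition state of the exo meta path, 2.12 Å, is shorter than C8-C2, 2.41 Å. The two forming bonds have made 35% of their change in bond order on average at the transition state of the exo meta path. The calculation comes to a barrier of 17.2 kcal/mol in electronic energy above the separated molecules at ωB97M-V/def2-TZVP//B3LYP-D3(BJ)/def2-SVP in the gas phase on the exo meta path.

Turn to the ortho pairing, where the new bonds are C8-C3 and C9-C2. The endo structure has 2.04 Å for C8-C3 and 2.59 Å for C9-C2 at the transition state of the endo ortho path. The two forming bonds have made 35% of their change in bond order on average. At the transition state of the endo ortho path, C9-C2 is less advanced than C8-C3. Here the barrier is a barrier of 16.3 kcal/mol in electronic energy above the separated molecules at ωB97M-V/def2-TZVP//B3LYP-D3(BJ)/def2-SVP in the gas phase on the endo ortho path.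

The exo structure has 2.04 Å for C8-C3 and 2.59 Å for C9-C2 at the transition state of the exo ortho path. The two forming bonds have made 34% of their change in bond order on average. At the transition state of the exo ortho path, C8-C3 is further along than C9-C2. Its barrier is a barrier of 15.8 kcal/mol in electronic energy above the separated molecules at ωB97M-V/def2-TZVP//B3LYP-D3(BJ)/def2-SVP in the gas phase on the exo ortho path.

Now set the paths beside each other. Inside the meta pairing, the barrier in electronic energy above the separated molecules at ωB97M-V/def2-TZVP//B3LYP-D3(BJ)/def2-SVP in the gas phase on the exo meta path, 17.2 kcal/mol, and that on the endo meta path, 17.4 kcal/mol, are about the same. Across the pairings on the exo side, the barrier in electronic energy above the separated molecules at ωB97M-V/def2-TZVP//B3LYP-D3(BJ)/def2-SVP in the gas phase on the exo ortho path, 15.8 kcal/mol, is lower than that on the exo meta path, 17.2 kcal/mol. Across the pairings on the endo side, the barrier in electronic energy above the separated molecules at ωB97M-V/def2-TZVP//B3LYP-D3(BJ)/def2-SVP in the gas phase on the endo meta path, 17.4 kcal/mol, is higher than that on the endo ortho path, 16.3 kcal/mol. The four paths span a range of 1.6 kcal/mol between the lowest and the highest value of the barrier in electronic energy above the separated molecules at ωB97M-V/def2-TZVP//B3LYP-D3(BJ)/def2-SVP in the gas phase in the series.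

What of the two ortho paths? The barrier in electronic energy above the separated molecules at ωB97M-V/def2-TZVP//B3LYP-D3(BJ)/def2-SVP in the gas phase of the endo ortho path and that of the exo ortho path lie 0.5 kcal/mol apart, which counts as about the same. The exo ortho path and the endo ortho path lie too close to name a winner.

How evenly do the two new bonds form on each path? In rising order of the synchronicity at the transition state: the endo ortho path, 0.61, and the exo ortho path, 0.63, about the same; the endo meta path, 0.78, and the exo meta path, 0.80, about the same. And where along the path does the transition state stand? The transition state is early in all four paths.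

Last, the products themselves: what is each reaction energy? In rising order of the reaction energy in electronic energy between the separate, relaxed molecules of the two sides at ωB97M-V/def2-TZVP//B3LYP-D3(BJ)/def2-SVP in the gas phase: the exo meta path, -49.0 kcal/mol, and the exo ortho path, -48.8 kcal/mol, and the endo meta path, -48.0 kcal/mol, about the same; the endo ortho path, -46.7 kcal/mol.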